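Look at the groups on the reacting atoms in `FC(F)[CH2:7][OH:5].N#Cc1ccc([C:1](C(F)(F)F)=[O:6])cc1>>FC(F)[CH:7]=[O:5].N#Cc1ccc([C@H:1](C(F)(F)F)[OH:6])cc1`. C7 carries a difluoromethyl group, O5 and H7, and O5 carries H5. C1 carries a trifluoromethyl group and an aryl ring with a cyano group para to it, and it is double-bonded to O6.

As drawn, from left to right, this step is an uncatalysed transfer of two hydrogens from an alcohol to a carbonyl group.

What has to change? H7-C7 breaks and H7-C1 forms; O5-H5 breaks and H5-O6 forms. C7-O5 rises to a double bond and C1-O6 drops to a single bond.

What would you forecast from those groups alone? The forecaster reasoned that a hydrogen passing between two carbons would be held well by neither. It thought that the trifluoromethyl and cyano groups should make C1 electron-poor and welcoming to that hydrogen. The forecaster argued that the barrier should therefore sit below that of a plain aryl ketone. It reasoned that the difluoromethyl group next to C7 would make H7 harder to release. For the whole step, the fluorine effects were expected to largely cancel. The forecaster judged that relief of the destabilized ketone should slightly exceed the penalty of forming a fluorinated aldehyde. A mildly downhill step was expected.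

So how high is the climb? Before any energy, fix the terms: energies are given in electronic energy at ωB97M-V/def2-TZVP//B3LYP-D3(BJ)/def2-SVP in the gas phase and a barrier is counted from the separated molecules, unless something else is named. The calculation arrives at a barrier of 31.9 kcal/mol above the separated molecules, in electronic energy at ωB97M-V/def2-TZVP//B3LYP-D3(BJ)/def2-SVP in the gas phase. The blind forecast of 38.0 kcal/mol for the barrier in electronic energy above the separated molecules at ωB97M-V/def2-TZVP//B3LYP-D3(BJ)/def2-SVP in the gas phase proved 6.1 kcal/mol too high.

Now walk through the kinds of energy, all from the same zero. The next kind gives a barrier of 28.2 kcal/mol above the separated molecules, in electronic energy with zero-point energy at ωB97M-V/def2-TZVP//B3LYP-D3(BJ)/def2-SVP in the gas phase. One rung on, you meet a barrier of 27.7 kcal/mol above the separated molecules, in enthalpy at ωB97M-V/def2-TZVP//B3LYP-D3(BJ)/def2-SVP in the gas phase. The free energy of activation is the Gibbs energy of the saddle point minus that of the starting point, the quantity that enters a rate constant. Its plain form comes to a barrier of 40.9 kcal/mol above the separated molecules, in free energy (harmonic, 1 atm) at ωB97M-V/def2-TZVP//B3LYP-D3(BJ)/def2-SVP in the gas phase. Handling the low modes differently yields a barrier of 42.3 kcal/mol above the separated molecules, in free energy (low modes after Grimme, 1 atm) at ωB97M-V/def2-TZVP//B3LYP-D3(BJ)/def2-SVP in the gas phase. Change the standard state and the harmonic figure is a barrier of 39.0 kcal/mol above the separated molecules, in free energy (harmonic, 1 M) at ωB97M-V/def2-TZVP//B3LYP-D3(BJ)/def2-SVP in the gas phase. The same change to the low-mode figure gives a barrier of 40.4 kcal/mol above the separated molecules, in free energy (low modes after Grimme, 1 M) at ωB97M-V/def2-TZVP//B3LYP-D3(BJ)/def2-SVP in the gas phase.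

From where have you been counting all this time? From the separated molecules. Move the zero to the minimum at the reactant end of the path, and you meet a barrier of 38.5 kcal/mol above the complex of the two partners, in electronic energy at ωB97M-V/def2-TZVP//B3LYP-D3(BJ)/def2-SVP in the gas phase. Its free-energy partner is a barrier of 36.2 kcal/mol above the complex of the two partners, in free energy (harmonic, 1 M) at ωB97M-V/def2-TZVP//B3LYP-D3(BJ)/def2-SVP in the gas phase.

Where does the step lead? The step has a 3.3 kcal/mol reaction energy between the separate, relaxed molecules of the two sides, in electronic energy at ωB97M-V/def2-TZVP//B3LYP-D3(BJ)/def2-SVP in the gas phase. The blind forecast of -4.0 kcal/mol for the reaction energy in electronic energy between the separate, relaxed molecules of the two sides at ωB97M-V/def2-TZVP//B3LYP-D3(BJ)/def2-SVP in the gas phase proved 7.3 kcal/mol too low. The path shows a 6.0 kcal/mol reaction energy between the minima at the two ends of the path, in electronic energy at ωB97M-V/def2-TZVP//B3LYP-D3(BJ)/def2-SVP in the gas phase. It also shows a 7.8 kcal/mol reaction energy between the minima at the two ends of the path, in electronic energy at B3LYP-D3(BJ)/def2-SVP in the gas phase.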